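How high is the barrier for opening this ring, and what does it come to at other levels of theory?

Let us begin with the drawing: `CC[C@@H:1]1[C:4](=O)[CH:3]=[C:8]1C>>CC/[CH:1]=[C:8](\C)[CH:3]=[C:4]=O`. C1 carries an ethyl group and a hydrogen, and it sits next to the carbonyl carbon C4. C3 carries a hydrogen and sits between C4 and C8. C8 carries a methyl group and closes the ring back to C1. The ring as drawn has four atoms. On the right of the arrow it is open: C4-C1 breaks, C4-C3 rises to a double bond, C8-C1 rises to a double bond and C3-C8 drops to a single bond. The oxygen stays on C4, the ethyl group on C1 and the methyl group on C8.

As drawn, from left to right, this step is an electrocyclic ring opening of a cyclobutenone to a vinylketene.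

The saddle point and the minima on both sides were optimised at B3LYP-D3(BJ)/def2-SVP, and each further level is a single point on those geometries. Two questions are open. How high does the saddle point stand above the reactant at each level? And what reaction energy does each level give?

Energies are given in electronic energy at B3LYP-D3(BJ)/def2-SVP in the gas phase, unless something else is named, and a barrier is counted from the reactant at its lowest located minimum. The step as drawn faces a barrier of 26.4 kcal/mol in electronic energy above the reactant at its lowest located minimum at B3LYP-D3(BJ)/def2-SVP in the gas phase. Between its two sides lies a -0.3 kcal/mol reaction energy in electronic energy between the separate, relaxed molecules of the two sides at B3LYP-D3(BJ)/def2-SVP in the gas phase.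

Turn now to M06-2X/def2-TZVP, on the geometries from above. Here the calculation arrives at a barrier of 28.3 kcal/mol in electronic energy above the reactant at its lowest located minimum at M06-2X/def2-TZVP//B3LYP-D3(BJ)/def2-SVP in the gas phase. Going from B3LYP-D3(BJ)/def2-SVP to M06-2X/def2-TZVP//B3LYP-D3(BJ)/def2-SVP, in electronic energy in the gas phase, raises the barrier, counted from the reactant at its lowest located minimum, by 1.9 kcal/mol. The two sides come out with a -1.0 kcal/mol reaction energy in electronic energy between the separate, relaxed molecules of the two sides at M06-2X/def2-TZVP//B3LYP-D3(BJ)/def2-SVP in the gas phase.

The next single point uses ωB97M-V/def2-TZVP. The step now faces a barrier of 29.1 kcal/mol in electronic energy above the reactant at its lowest located minimum at ωB97M-V/def2-TZVP//B3LYP-D3(BJ)/def2-SVP in the gas phase. Going from B3LYP-D3(BJ)/def2-SVP to ωB97M-V/def2-TZVP//B3LYP-D3(BJ)/def2-SVP, in electronic energy in the gas phase, raises the barrier, counted from the reactant at its lowest located minimum, by 2.7 kcal/mol. For the two sides, the computed value is a 1.6 kcal/mol reaction energy in electronic energy between the separate, relaxed molecules of the two sides at ωB97M-V/def2-TZVP//B3LYP-D3(BJ)/def2-SVP in the gas phase.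

The remaining level is ωB97X-D/6-311+G(d,p). On those same geometries it returns a barrier of 30.0 kcal/mol in electronic energy above the reactant at its lowest located minimum at ωB97X-D/6-311+G(d,p)//B3LYP-D3(BJ)/def2-SVP in the gas phase. Going from B3LYP-D3(BJ)/def2-SVP to ωB97X-D/6-311+G(d,p)//B3LYP-D3(BJ)/def2-SVP, in electronic energy in the gas phase, raises the barrier, counted from the reactant at its lowest located minimum, by 3.6 kcal/mol. Its figure for the two sides is a 3.0 kcal/mol reaction energy in electronic energy between the separate, relaxed molecules of the two sides at ωB97X-D/6-311+G(d,p)//B3LYP-D3(BJ)/def2-SVP in the gas phase.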